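`C[N:5](C)C.CC[S@@+:1](C)[CH3:4]`

Let us start at the board with two bonds: N5-C4 has to be made and C4-S1 has to be broken, in the reaction `C[N:5](C)C.CC[S@@+:1](C)[CH3:4]>>C[N+:5](C)(C)[CH3:4].CC[S:1]C`.

As drawn, from left to right, this step is a bimolecular transfer of an alkyl group from an onium salt to an amine.

Let us read the drawing slowly. On the left stand two species. One is `C[N:5](C)C`, where N5 is neutral and carries three methyl groups. The other is `CC[S+:1](C)[CH3:4]`, where S1 carries the formal positive charge and three carbon groups: an ethyl group, a methyl group, and the methyl group whose carbon we call C4. On the right, C4 stands on N5 in `C[N+:5](C)(C)[CH3:4]`, and N5 now carries four methyl groups. S1 is neutral in `CC[S:1]C` and keeps its ethyl group and its other methyl group. Each side of the arrow holds one formal positive charge, on S1 at the left and on N5 at the right. Every group except the one with C4 stays on the atom where it starts. So the story on our board is one methyl group, C4 with its three hydrogens, passing from S1 to N5.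

Heights and distances along the way are for the calculation to tell us. Let us agree on one convention: unless the sentence names something else, read every energy as electronic energy at B3LYP-D3(BJ)/ma-def2-SVP (with p functions on hydrogen) in a conductor-like polarizable continuum model of acetonitrile and every barrier as measured from the complex of the two partners; the geometries were optimised in that medium too. The bond orders are of Wiberg's kind, in the IAO basis.

The atom we watch along the path is C4, with its distances to N5 and to S1. In the calculation, at 1% of the stretch of the path in which the bonds change, the electronic energy at B3LYP-D3(BJ)/ma-def2-SVP (with p functions on hydrogen) in a conductor-like polarizable continuum model of acetonitrile is 3.5 kcal/mol above the complex of the two partners, with N5-C4 at 2.53 Å (bond order 0.05), C4-S1 at 1.87 Å (0.93).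

Where does the transition state lie? The transition state is reached at 42% of the stretch of the path in which the bonds change.

How high is it? The calculation gives a barrier of 12.9 kcal/mol in electronic energy above the complex of the two partners at B3LYP-D3(BJ)/ma-def2-SVP (with p functions on hydrogen) in a conductor-like polarizable continuum model of acetonitrile. Beside it stands a barrier of 19.0 kcal/mol in electronic energy above the complex of the two partners at ωB97M-V/def2-TZVP//B3LYP-D3(BJ)/ma-def2-SVP (with p functions on hydrogen) in a conductor-like polarizable continuum model of acetonitrile.

How far have the bond changes come there? Judged by how far the bond changes have come at the transition state, 40% on average (under 40% early, over 60% late), the transition state is central; the per cent of the stretch says where it lies on the way, which is another measure. Along the path the bonds change in one stage.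

Then we turn back to C4 and its two neighbours, N5 and S1. In the computed path, at 98% of the stretch of the path in which the bonds change, the electronic energy at B3LYP-D3(BJ)/ma-def2-SVP (with p functions on hydrogen) in a conductor-like polarizable continuum model of acetonitrile is 11.9 kcal/mol below the complex of the two partners, with N5-C4 at 1.57 Å (bond order 0.88), C4-S1 at 2.75 Å (0.05). The path goes on beyond the point at 98% of that stretch: the energy there is still 8.0 kcal/mol above the minimum at the product end of the path. The computed step carries a -19.9 kcal/mol reaction energy in electronic energy between the minima at the two ends of the path at B3LYP-D3(BJ)/ma-def2-SVP (with p functions on hydrogen) in a conductor-like polarizable continuum model of acetonitrile.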